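On the board we have `[CH:4]#[N+:7][S-:5].CO[C:2]1=[CH:3]CCC1=O>>CO[C@:2]12C(=O)CC[C@H:3]1[CH:4]=[N:7][S:5]2`. Start with what sits on the reacting atoms. In the cyclic ketone, C2 carries the methoxy group and stands next to the ring's carbonyl carbon, and C3 carries one hydrogen and stands next to a ring methylene. C3-C2 is the double bond of that ring. In the other partner, C4 carries one hydrogen and is triply bonded to N7. N7 has the formal plus charge and is bonded to S5, which has the formal minus charge. So this chain of three atoms has C4 at one end and S5 at the other.

Two bonds form: C4-C3 and S5-C2. C3-C2 drops to a single bond, and C4-N7 is drawn triple on the left and double on the right. N7 keeps both its neighbours, and C3 and C4 each keep their hydrogen. C2 then holds the methoxy group, S5, C3 and the carbonyl carbon. The product is two five-membered rings sharing one bond, and it carries no formal charges.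

The step drawn here, read from left to right, is a 1,3-dipolar cycloaddition of a nitrile sulfide to an alkene.

So far all of this is read from the drawing, and everything from here on comes from the calculation. We fix our terms now. Unless something else is named, an energy here is an electronic energy at B3LYP-D3(BJ)/def2-SVP in the gas phase, and a barrier is counted from the complex of the two partners. By bond order is meant the Wiberg bond order in the IAO basis, by charge the IAO charge.

We keep our eyes on the atoms of C4-C3 and S5-C2. 1% into the stretch of the path in which the bonds change, the electronic energy at B3LYP-D3(BJ)/def2-SVP in the gas phase stands at 3.9 kcal/mol above the complex of the two partners; C4-C3 is 2.59 Å long (bond order 0.07), S5-C2 is 3.28 Å long (0.03).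

Where on the path does the transition state lie? The transition state comes at 17% of the stretch of the path in which the bonds change, and judged by how far the bond changes have come, the transition state is early.

How high is that transition state? The calculation gives a 6.3 kcal/mol barrier in electronic energy above the complex of the two partners at B3LYP-D3(BJ)/def2-SVP in the gas phase. Right beside it stands an 11.6 kcal/mol barrier in electronic energy above the complex of the two partners at ωB97M-V/def2-TZVP//B3LYP-D3(BJ)/def2-SVP in the gas phase.

Which of the two new bonds has come further at the transition state? C4-C3 is further along than S5-C2 at the transition state.

Do C4-C3 and S5-C2 change together, or one after the other? Along the path S5-C2 lags behind C4-C3.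

At which points of the stretch does each of them reach the middle of its change? C4-C3 reaches half of its change at 27% of the stretch of the path in which the bonds change, and S5-C2 reaches half of its change at 64% of that stretch. The path has a single stage.

Back on the board, we look again at the atoms C4 and C3, and at S5 and C2. For these two pairs, 50% into the stretch of the path in which the bonds change, the electronic energy at B3LYP-D3(BJ)/def2-SVP in the gas phase stands at 8.9 kcal/mol below the complex of the two partners; C4-C3 is 1.58 Å long (bond order 0.88), S5-C2 is 2.90 Å long (0.34).

The point at 50% of that stretch is not the path's end: its energy stands 24.3 kcal/mol above the minimum at the product end of the path. The step as a whole carries a -33.2 kcal/mol reaction energy in electronic energy between the minima at the two ends of the path at B3LYP-D3(BJ)/def2-SVP in the gas phase. This step's reaction energy is better taken from ωB97M-V/def2-TZVP, which on the same geometries gives -41.9 kcal/mol.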